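Which bonds have to be broken and made in `O=[C:2]1[CH:4]=[C:3](c2ccccc2)[C@@H:1]1Oc1ccccc1>>O=[C:2]=[CH:4]/[C:3](c1ccccc1)=[CH:1]/Oc1ccccc1`?

As drawn, from left to right, this step is an electrocyclic ring opening of a cyclobutenone to a vinylketene.

One bond breaks, C2-C1, and no two atoms that are unbonded in the drawn reactant become bonded. Among the bonds that stay, C2-C4 rises to a double bond, C3-C1 rises to a double bond, and C4-C3 drops to a single bond.

What is the reactant? It is a four-membered ring of the carbon atoms C1, C2, C4 and C3. C2 is the ketone carbon of the ring, and C4-C3 is the ring's double bond.

What sits at these atoms? C1 is a stereocentre that bears a hydrogen and a phenoxy group, attached through its oxygen. C3 bears a phenyl group, and C4 bears a hydrogen. C2 has the ketone oxygen as its one partner outside the ring.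

What is the product? It is an open chain with C2 at one end, a ketene carbon with two double bonds and no hydrogen. At the other end stands C1, an alkene carbon that bears the phenoxy group, and the drawing fixes the configuration of C3-C1.

One level serves throughout, B3LYP-D3(BJ)/def2-SVP, and the energies are electronic; nothing was optimised in a solvent model: the gas-phase geometries are kept, and the energy in such a model is computed on them as they are; barriers are heights above the reactant at its lowest located minimum.

For this step a barrier of 21.8 kcal/mol in the gas phase stands beside one of 23.1 kcal/mol in a conductor-like polarizable continuum model of acetonitrile, a shift of +1.3 kcal/mol with the change of medium.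

Among the steps counted for the class, 919 in all, the same change of medium shifts the barrier by +1.4 kcal/mol in the median, and by +0.4 kcal/mol to +2.1 kcal/mol in eight of ten; this step, itself counted, lies within that span.

As for a further step of this class, the barrier in the gas phase plus 1.4 kcal/mol serves as the estimate of the one in the conductor-like model of acetonitrile, the margin being 1.0 kcal/mol, the span's greatest distance from the median; the margin tells how well the one medium's barrier can stand in for the other's, nothing on the continuum model's accuracy; more than half of the median shift is margin here (1.0 kcal/mol of 1.4 kcal/mol): the direction carries to a further step, the size much less so.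

This step's barrier by the rule is 21.8 kcal/mol plus 1.4 kcal/mol, which is 23.2 kcal/mol; computed in the conductor-like model of acetonitrile, the barrier is 23.1 kcal/mol; the gap, 0.1 kcal/mol, lies inside the margin; had nothing been added, 1.3 kcal/mol would lie between the two.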